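`c1cc([C@H:2]2[CH:6]=[CH:3][CH2:7]2)co1`

Look at C2 on the board: it carries a furyl group and one hydrogen. The furyl group is a five-membered ring with one oxygen, and it stands on the reacting carbon itself. C2 has two neighbours in the ring, C6 and C7. C7 is a plain methylene, and it is bonded to C3. The whole reactant is `c1cc([C@H:2]2[CH:6]=[CH:3][CH2:7]2)co1`, a four-membered carbon ring with one double bond. That double bond joins C6 and C3.

Now we write the change for one of the two paths: `c1cc([C@H:2]2[CH:6]=[CH:3][CH2:7]2)co1>>c1cc(/[CH:2]=[CH:6]\[CH:3]=[CH2:7])co1`. C2-C7 breaks. C2-C6 rises to a double bond, C3-C7 rises to a double bond, and C6-C3 drops to a single bond. The same four bonds change on the second path as well. The fork lies in the geometry of the new alkene: one path ends in the Z-alkene `C=C/C=C\c1ccoc1`, the other in the E-alkene `C=C/C=C/c1ccoc1`.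

What would we say from the drawings alone? The forecaster reasoned that C2 and C7 would rotate in the same sense as the ring opens. It thought that the one open question would be which way the furyl group would turn. The forecaster argued that an outward swing would carry the furyl group to the far side of the new double bond and give the E-alkene. An inward swing should bring it to the same side as C3 and give the Z-alkene. The forecaster mistakenly expected that the inward swing would push the furyl ring toward the hydrogen on C3; the hydrogen in the way is in fact on C7. It also expected that the filled ring system would press on the filled orbital of the breaking bond. The outward swing should avoid both troubles. The forecaster judged that the slender five-membered ring and some conjugation would soften the inward penalty. The forecaster expected that the E-alkene path would have the lower barrier, and it guessed a figure for the gap.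

Before any energy goes on the board, we fix the convention: barriers are counted from the reactant at its lowest located minimum; unless something else is named they are given in electronic energy, in the gas phase, at ωB97M-V/def2-TZVP//B3LYP-D3(BJ)/def2-SVP. On the order of the two paths, the blind forecast that the E-alkene path would have the lower barrier holds: the barrier in electronic energy above the reactant at its lowest located minimum at ωB97M-V/def2-TZVP//B3LYP-D3(BJ)/def2-SVP in the gas phase on the Z-alkene path, 39.7 kcal/mol, is higher than that on the E-alkene path, 31.8 kcal/mol. The blind forecast of 4.0 kcal/mol for the gap by which the E-alkene path would lie below the other, both barriers taken in electronic energy above the reactant at its lowest located minimum at ωB97M-V/def2-TZVP//B3LYP-D3(BJ)/def2-SVP in the gas phase, came out 3.9 kcal/mol too small. Let us write the verdict plainly: the E-alkene path is favoured over the Z-alkene path, of the paths computed, and the barrier in electronic energy above the reactant at its lowest located minimum at ωB97M-V/def2-TZVP//B3LYP-D3(BJ)/def2-SVP in the gas phase of the E-alkene path lies 7.9 kcal/mol below that of the Z-alkene path.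

Now to the transition states themselves. By bond order is meant the Wiberg bond order in the IAO basis, by charge the IAO charge, at B3LYP-D3(BJ)/def2-SVP. Where does the saddle point sit along each path? The transition state is central in both paths. For the breaking bond and its two carbons, the two paths are about the same in the share of its change in bond order that C2-C7 has made, the charge on C2 and the charge on C7, all at the transition state.

Another pair of barriers goes on the board: the barrier in electronic energy above the reactant at its lowest located minimum at B3LYP-D3(BJ)/def2-SVP in the gas phase on the E-alkene path, 27.8 kcal/mol, is lower than that on the Z-alkene path, 35.5 kcal/mol. And how do the two reactions compare from side to side? The reaction energy in electronic energy between the separate, relaxed molecules of the two sides at ωB97M-V/def2-TZVP//B3LYP-D3(BJ)/def2-SVP in the gas phase on the Z-alkene path, -9.8 kcal/mol, is higher than that on the E-alkene path, -12.5 kcal/mol.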